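On seeing `CC[N+:8](=[CH2:3])[O-:9].CCCC[C:4]#[CH:5]>>CCCC[C:4]1=[CH:5][CH2:3][N:8](CC)[O:9]1`, the forecaster reasoned that the two new bonds would grow unevenly. The step drawn here, read from left to right, is a 1,3-dipolar cycloaddition of a nitrone to an alkyne. Partner A is `[CH2:3]=[N+:8]([O-:9])CC`, which bears C3, N8 and O9, and partner B is `[CH:5]#[C:4]CCCC`, which bears C4 and C5. The drawing tells us a few things for certain. C3 is a methylene end, N8 carries an ethyl group and the formal positive charge, and O9 carries the formal negative charge. On the other side, C4 carries the butyl chain and C5 a hydrogen. C3-C5 and O9-C4 must form, and they close a five-membered ring of C3, C5, C4, O9 and N8.

What has to be known first? The length of each forming bond at the saddle point. The forecaster expected C3-C5 to be the shorter bond, since the carbon end of the dipole would overlap better at the open terminal carbon C5. The forecaster argued that O9-C4 would trail, since it would form at the carbon bearing the butyl group and through the less polarizable oxygen end. How high would the barrier be? The forecaster judged partner B unactivated and partner A unstrained, and it expected no strong donor-acceptor push. From that the forecaster inferred its figure for the enthalpy barrier above the complex. Where on the path would the saddle point lie? The forecaster pictured clear bending of partner B there, and it concluded that the transition state should be central.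

Each of these claims can be tested, beginning with the carbon end. The optimised structure has C3-C5 measuring 2.14 Å at the transition state. The forecast of 2.15 Å for C3-C5 turned out 0.01 Å too long, which counts as a hit. At the oxygen end stands O9-C4 measuring 2.20 Å. The forecast of 2.30 Å for O9-C4 turned out 0.10 Å too long, which counts as a hit. What does a finished bond measure here, for scale? The product has C3-C5 measuring 1.51 Å at the product end of the path and O9-C4 measuring 1.37 Å.

Distances still need a second measure beside them, and the one used here needs defining: by bond order is meant the Wiberg bond order in the IAO basis, by charge the IAO charge, at B3LYP-D3(BJ)/def2-SVP. The transition state carries a C3-C5 bond order of 0.37 at the transition state and an O9-C4 bond order of 0.28. Inside the partners it shows a C3-N8 bond order of 1.39, a C5-C4 bond order of 2.49 and an N8-O9 bond order of 1.23. How much of the journey is that? C3-C5 has covered 37% of the way to its product bond order, and O9-C4 has covered 26% of the way to its product bond order. The two forming bonds have made 32% of their change in bond order on average, with a synchronicity of 0.84 at the transition state. Where on the path does that put the saddle point? The blind forecast that the transition state would be central does not hold: this is an early transition state. Do the bonds change in separate stages? Along the path the bonds change in one stage.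

Energies come next, and their terms need fixing: unless something else is named, barriers are counted from the complex of the two partners and given in enthalpy, in the gas phase, at ωB97M-V/def2-TZVP//B3LYP-D3(BJ)/def2-SVP. What must be paid to bring each partner into shape? The calculation charges 12.2 kcal/mol of electronic energy to distort partner A into its transition-state shape at B3LYP-D3(BJ)/def2-SVP in the gas phase. For the other partner it charges 10.5 kcal/mol of electronic energy to distort partner B into its transition-state shape at B3LYP-D3(BJ)/def2-SVP in the gas phase. Once both are in place, the two meet with an electronic interaction energy of -14.8 kcal/mol between the two distorted partners at the transition state at B3LYP-D3(BJ)/def2-SVP in the gas phase. What about charge on the two partners at that geometry? Partner A has a net charge of 0.01 e on partner A at the transition state, and partner B has a net charge of -0.01 e on partner B at the transition state. Which pairing of frontier orbitals lies closer? The gap from the HOMO of partner B to the LUMO of partner A at B3LYP-D3(BJ)/def2-SVP, 6.6 eV, is smaller than the gap from the HOMO of partner A to the LUMO of partner B at B3LYP-D3(BJ)/def2-SVP, 7.2 eV. How much separates the two ends of the path? The step comes with a reaction energy of -43.5 kcal/mol between the minima at the two ends of the path, in enthalpy at ωB97M-V/def2-TZVP//B3LYP-D3(BJ)/def2-SVP in the gas phase. That leaves the question of how high the climb itself is, and whether the answer depends on the functional. The barrier in enthalpy above the complex of the two partners in the gas phase, always with the saddle point and the minima on both sides as optimised at B3LYP-D3(BJ)/def2-SVP, comes to 14.5 kcal/mol at B3LYP-D3(BJ)/def2-SVP, 17.8 kcal/mol at M06-2X/6-311+G(d,p), 18.7 kcal/mol at M06-2X/def2-TZVP, 15.3 kcal/mol at PBE0-D3(BJ)/def2-TZVP and 18.2 kcal/mol at ωB97M-V/def2-TZVP. The blind forecast of 17.0 kcal/mol for the barrier in enthalpy above the complex of the two partners at ωB97M-V/def2-TZVP//B3LYP-D3(BJ)/def2-SVP in the gas phase turned out 1.2 kcal/mol too low, which counts as a hit.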